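`CC[C:5](C)=[N+:4]=[N-:3].c1csc([C:2]#[CH:1])c1`

Start with the structures as drawn. The diazo compound `CC[C:5](C)=[N+:4]=[N-:3]` carries an ethyl and a methyl group on C5, and N3 at its other end is bare. The alkyne has a hydrogen on C1 and one group on C2: 2-thienyl in `[CH:1]#[C:2]c1cccs1`, methyl in `[CH:1]#[C:2]C`. C5-C2 forms, N3-C1 forms, and a ring of five atoms closes in `CC[C@@]1(C)N=NC=C1c1cccs1` and in `CC[C@@]1(C)N=NC=C1C`. The group that varies therefore stands directly on an atom that receives a new bond.

What might that group do to the barrier? The forecaster reasoned that the diazo compound would act as a nucleophilic dipole toward the empty orbital of the alkyne. A 2-thienyl ring should conjugate with the triple bond and lower that empty orbital. A methyl group should offer only weak help. The forecaster judged that this electronic effect would outweigh any cost of bringing C5 up to the ring. The forecaster expected the 2-thienyl member to have the lower barrier, and it guessed a gap of moderate size.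

For the energies, barriers are counted from the separated molecules; unless something else is named they are given in electronic energy, in the gas phase, at ωB97M-V/def2-TZVP//B3LYP-D3(BJ)/def2-SVP. On the order of the two members, the blind forecast that the 2-thienyl member would have the lower barrier holds: the barrier in electronic energy above the separated molecules at ωB97M-V/def2-TZVP//B3LYP-D3(BJ)/def2-SVP in the gas phase for the 2-thienyl member, 10.7 kcal/mol, is lower than that for the methyl member, 15.0 kcal/mol. The blind forecast of 3.0 kcal/mol for the gap by which the 2-thienyl member would lie below the other, both barriers taken in electronic energy above the separated molecules at ωB97M-V/def2-TZVP//B3LYP-D3(BJ)/def2-SVP in the gas phase, came out 1.3 kcal/mol too small, which counts as a hit. From one member to the other, the barrier in electronic energy above the separated molecules at ωB97M-V/def2-TZVP//B3LYP-D3(BJ)/def2-SVP in the gas phase of the 2-thienyl member lies 4.3 kcal/mol below that of the methyl member.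

What has to be known next is what each transition state looks like. What is the distance at C5-C2, the bond on the carbon that carries the varied group? C5-C2 at the transition state of the methyl member, 2.31 Å, is shorter than that bond at the transition state of the 2-thienyl member, 2.37 Å. And at the other end of the alkyne, what of N3-C1? N3-C1 at the transition state of the methyl member, 2.27 Å, is longer than that bond at the transition state of the 2-thienyl member, 2.18 Å.

Progress and charge need a convention: charges are IAO charges and bond orders are Wiberg bond orders in the IAO basis, at B3LYP-D3(BJ)/def2-SVP. How evenly do the two new bonds come along in the 2-thienyl member? At the transition state of the 2-thienyl member, N3-C1 and C5-C2 are about equally far along. And where on the path do the saddle points sit? The transition state is early in both members. What charge sits on C1, the alkyne end that meets N3? The charge on C1 at the transition state of the methyl member, -0.25 e, is more negative than that at the transition state of the 2-thienyl member, -0.21 e, and the two members are about the same in the charge on C5 and the charge on N3, all at the transition state.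

Where does the step end? The reaction energy in electronic energy between the separate, relaxed molecules of the two sides at ωB97M-V/def2-TZVP//B3LYP-D3(BJ)/def2-SVP in the gas phase for the methyl member, -59.8 kcal/mol, is higher than that for the 2-thienyl member, -61.4 kcal/mol. And the barriers at the level of the geometry itself? The barrier in electronic energy above the separated molecules at B3LYP-D3(BJ)/def2-SVP in the gas phase for the 2-thienyl member, 7.1 kcal/mol, is lower than that for the methyl member, 12.0 kcal/mol.

Does one of the bond distances at the transition state go along with the barrier?

In this pair the lower barrier in electronic energy above the separated molecules at ωB97M-V/def2-TZVP//B3LYP-D3(BJ)/def2-SVP in the gas phase goes with the shorter N3-C1 distance at the transition state.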